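The bonds to make and break in `C1CC1[C:6](C1CC1)=[O+:9][O-:4].C[OH:1]>>C[O:1][C:6](C1CC1)(C1CC1)[O:9][OH:4]` are these: C6-O1 and O4-H1 form, and O1-H1 breaks. The step drawn here, read from left to right, is an addition of the O-H bond of a single water or alcohol molecule across a carbonyl oxide, computed in the gas phase. Let us name the molecules: partner A is `[O-:4][O+:9]=[C:6](C1CC1)C1CC1`, which bears O4, C6 and O9, and partner B is `C[OH:1]`, which bears O1 and H1. Reading the drawing, C6 bears two three-membered rings and is doubly bonded to O9, which carries the formal plus charge; O4, at the end of the chain, carries the formal minus charge. On the right, C6-O9 drops to a single bond, and C6 holds O1, O9 and both rings. O1 keeps its methyl group.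

So H1 has to pass from O1 to O4, and O1 has to attach to C6. Does all of this happen over one saddle point, or does an intermediate stand on the way? The path runs in one stage. What does that saddle point look like? The optimised structure has C6-O1 at 2.03 Å and O4-H1 at 1.38 Å and O1-H1 at 1.11 Å at the transition state. And where is H1 sitting, nearer O1 or nearer O4? Here, O1-H1 at the transition state, 1.11 Å, is shorter than O4-H1, 1.38 Å. The finished product has C6-O1 measuring 1.42 Å at the product end of the path and O4-H1 measuring 0.98 Å.

How far has each bond come? We need a yardstick for that: bond orders are Wiberg bond orders in the IAO basis and charges are IAO charges, at B3LYP-D3(BJ)/def2-SVP. For the two forming bonds, the bond order of C6-O1 at the transition state, 0.32, and that of O4-H1, 0.33, are about the same. On the breaking side we find O1-H1 with a bond order of 0.56 at the transition state, and next to it stands C6-O9 with a bond order of 1.28. What about the two bonds to H1? Along the path O4-H1 and O1-H1 change together, and at the transition state, O4-H1 and O1-H1 are about equally far along. Where between reactant and product does this structure lie? On average the three forming and breaking bonds stand at 30% of their change in bond order at the transition state, and the saddle point is early.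

Which way do the electrons run? For the oxygen of partner B, the charge goes from -0.56 e on O1 at the reactant end of the path to -0.49 e on O1 at the transition state. Which pairing of frontier orbitals lies closer in energy? The gap from the HOMO of partner A to the LUMO of partner B at B3LYP-D3(BJ)/def2-SVP, 7.1 eV, is larger than the gap from the HOMO of partner B to the LUMO of partner A at B3LYP-D3(BJ)/def2-SVP, 5.7 eV.

Now the energies. Unless something else is named, an energy here is an electronic energy at ωB97M-V/def2-TZVP on geometries from B3LYP-D3(BJ)/def2-SVP in the gas phase, and a barrier is counted from the separated molecules. What does it cost to bend each partner into shape? The electronic distortion energy of partner A at B3LYP-D3(BJ)/def2-SVP in the gas phase, 18.7 kcal/mol, is larger than that of partner B, 9.2 kcal/mol. Against that stands an electronic interaction energy of -34.8 kcal/mol between the two distorted partners at the transition state at B3LYP-D3(BJ)/def2-SVP in the gas phase.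

How high is the climb? The calculation gives a barrier of 8.4 kcal/mol at ωB97M-V/def2-TZVP//B3LYP-D3(BJ)/def2-SVP in the gas phase, in electronic energy, above the complex of the two partners. Our second figure for the climb is a barrier of -3.1 kcal/mol at ωB97M-V/def2-TZVP//B3LYP-D3(BJ)/def2-SVP in the gas phase, in electronic energy, above the separated molecules. The minus sign means that the saddle point lies below the separated molecules, which first bind to a complex 11.5 kcal/mol below them. Where does the step end? It closes with a reaction energy of -41.6 kcal/mol at ωB97M-V/def2-TZVP//B3LYP-D3(BJ)/def2-SVP in the gas phase, in electronic energy, between the separate, relaxed molecules of the two sides.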